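`C/[CH:4]=[CH:8]/[CH:6]=[CH2:2].O=C[C:9](Br)=[CH2:5]>>C[C@H:4]1[CH:8]=[CH:6][CH2:2][C@@:9](Br)(C=O)[CH2:5]1`

`COC/[CH:4]=[CH:8]/[CH:6]=[CH2:2].O=C[C:9](Br)=[CH2:5]>>COC[C@@H:4]1[CH:8]=[CH:6][CH2:2][C@:9](Br)(C=O)[CH2:5]1`

As drawn, from left to right, either reaction is a Diels-Alder reaction.

The one change between the two structures sits on C4: the methyl member carries a methyl group there, the methoxymethyl member a methoxymethyl group, which is a methylene joined through oxygen to a methyl. Everything else in the drawings is shared. In each reaction the diene is an open chain of four carbons, C2, C6, C8 and C4, with double bonds C2-C6 and C8-C4, and C2 is a methylene end. The dienophile is the same aldehyde in both: C9 holds bromine and the formyl group and is double-bonded to the methylene carbon C5. Two bonds form, C2-C9 and C4-C5, in the same step, and no bond breaks outright. C2-C6 drops to a single bond, C8-C4 drops to a single bond, C9-C5 drops to a single bond, and C6-C8 rises to a double bond. The changed group stands directly on a reacting atom: C4 is the carbon that takes the new bond to C5. The products are six-membered rings, running C4, C8, C6, C2, C9, C5, with the ring double bond at C6-C8. C9 keeps its bromine and formyl group, and C4 keeps a hydrogen and the group that differs.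

For either member a barrier is the height above the separated molecules; the kind of energy and the medium stay the same throughout: electronic energy, in the gas phase; both levels are asked on one set of geometries, optimised at B3LYP-D3(BJ)/def2-SVP; which barrier is the lower is said only for gaps over 1.0 kcal/mol.

At M06-2X/def2-TZVP, the methyl member has a barrier of 15.0 kcal/mol and the methoxymethyl member one of 14.2 kcal/mol; at 0.8 kcal/mol apart the two are too close to call.

The methyl member's barrier stands at 15.8 kcal/mol and the methoxymethyl member's at 14.7 kcal/mol at ωB97M-V/def2-TZVP: the two lie 1.1 kcal/mol apart, and the methoxymethyl member has the lower barrier.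

The barriers move by +0.8 kcal/mol for the methyl member and by +0.5 kcal/mol for the methoxymethyl member between M06-2X/def2-TZVP and ωB97M-V/def2-TZVP; the gap, the methoxymethyl member's barrier less the methyl member's, goes from -0.8 kcal/mol to -1.1 kcal/mol: a move of 0.3 kcal/mol.

Over 3,577 counted pairs, made of 3,821 reactions of this class, the median size of a barrier's move is 0.8 kcal/mol, that of a gap's move 0.2 kcal/mol; 0.3 kcal/mol or less holds for eight of ten gaps; the order that is called at M06-2X/def2-TZVP, in 1,957 pairs, stands at ωB97M-V/def2-TZVP in 1,832, is turned round in none and is too close to call in 125; this pair is one of those counted.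

When a further pair of the class is taken up, the gap at ωB97M-V/def2-TZVP is estimated as the gap at M06-2X/def2-TZVP, plus or minus 0.3 kcal/mol in eight cases of ten; a single barrier is another matter: its median move, 0.8 kcal/mol, is at least twice the gap's, 0.2 kcal/mol; none of these numbers says how accurate either level is.

For this pair the gap's move is 0.3 kcal/mol: within the 0.3 kcal/mol of eight in ten; at M06-2X/def2-TZVP the two are too close to call; at ωB97M-V/def2-TZVP the methoxymethyl member has the lower barrier.

How often such an estimate holds was counted on some computed cases of the class; for further cases it may hold less often.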